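`C=C=[CH:6][CH:9](N)[C-:7]=[NH2+:5]`

What is made and what is broken at C6, C7 and C9 in `C=C=[CH:6][CH:9](N)[C-:7]=[NH2+:5]>>C=C=[CH:6]/[C:7]([NH2:5])=[CH:9]/N`? Sorted by what happens to the bonds, this step stands with steps that start from one molecule, from a public data set, recomputed at one level, in which likewise a carbon-carbon bond forms, a carbon-carbon bond breaks, a carbon-carbon single bond becomes a double bond and a carbon-nitrogen double bond becomes a single bond. Membership goes by the changing bonds and by which of them share an atom, not by what else the molecule bears; the largest member has 9 non-hydrogen atoms.

Which bonds are these here? C7-C6 forms and C9-C6 breaks. C7-N5 drops to a single bond, and C7-C9 rises to a double bond.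

What do the reacting atoms bear in the reactant? C9 is a saturated carbon with one hydrogen and an amino group, and it links C7 to C6. C6 carries one hydrogen and is one end of an allene: it is double-bonded to the central allene carbon, whose other end is a methylene. C7 carries no hydrogen. Its two neighbours are C9 and N5, and it has the formal negative charge. N5 has two hydrogens and the formal positive charge.

Which atoms form the ring at the saddle point? Three of the four labelled atoms, C6, C7 and C9, form it, and N5 lies outside it.

What is new in the product? C7 now bears the allene through C6, an amino group in N5 and a double bond to C9. C9, now an alkene carbon, bears one hydrogen and its amino group. The formal charges are gone.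

One level throughout, B3LYP-D3(BJ)/def2-SVP, geometries and harmonic frequencies included; 298.15 K, an ideal gas at 1 atm; in this class one molecule passes through the saddle point; each barrier is taken from the minimum at the reactant end of the path. The Gibbs free energy of activation is the electronic barrier plus the changes in zero-point energy and thermal enthalpy, plus the entropy term, which is minus the temperature times the change in entropy. This step's barrier is 24.4 kcal/mol in electronic energy and 22.0 kcal/mol in free energy: a correction of -2.4 kcal/mol. A lone molecule gives up neither its translation nor much of its rotation on the way up, so the entropy term stays small: -0.6 kcal/mol. 114 steps counted for the class: a median correction of -1.3 kcal/mol, four in five between -2.2 kcal/mol and -0.5 kcal/mol; this step's correction lies under that range. The rule to carry over: electronic barrier less 1.3 kcal/mol gives the barrier in free energy, within 0.9 kcal/mol for at least four in five counted steps. Tried on this step: 24.4 kcal/mol with 1.3 kcal/mol taken off comes to 23.1 kcal/mol; the calculation gives 22.0 kcal/mol: 1.1 kcal/mol off, outside the margin.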